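`C[C:8](=[O:4])/[CH:5]=[CH:3]\[O:1][CH:7]=O>>C/[C:8]([O:4][CH:7]=O)=[CH:5]/[CH:3]=[O:1]`

`C[C:8](=[O:4])/[CH:5]=[CH:3]\[O:1][C:7](=O)c1cccc(Cl)c1>>C/[C:8]([O:4][C:7](=O)c1cccc(Cl)c1)=[CH:5]/[CH:3]=[O:1]`

Read from left to right, both reactions drawn here are of one class: each is a 1,5-shift of an acyl group between the two oxygens of an enol ester of a 1,3-dicarbonyl compound.

The single change between the two structures is the group on C7: the hydrogen member carries a hydrogen atom there, the 3-chlorophenyl member a 3-chlorophenyl ring. Each reactant is an enol ester. C8 is a ketone carbon that bears a methyl group and the oxygen O4 and is joined to C5; C5 is double-bonded to C3, and C3 carries the ester oxygen O1. O1 is bonded in turn to the acyl carbon C7, which holds a carbonyl oxygen of its own. The hydrogen member is therefore a formate ester, the 3-chlorophenyl member a benzoate ester with a chlorine atom on its ring. In both reactions O4-C7 forms and O1-C7 breaks. Along the chain between the two oxygens, C8-C5 rises to a double bond and C3-O1 rises to a double bond, while O4-C8 drops to a single bond and C5-C3 drops to a single bond. The changed group thus stands directly on the atom that exchanges one oxygen partner for the other. Each product is again an enol ester: the acyl group stands on O4, C8 keeps its methyl group as a substituent of the new enol carbon, and C3 is an aldehyde carbon carrying O1.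

Gaps of 1.0 kcal/mol or less are left uncalled; the zero of both barriers is the reactant at its lowest located minimum; the energies at both levels rest on the geometries optimised at B3LYP-D3(BJ)/def2-SVP; the kind of energy and the medium stay the same throughout: electronic energy, in the gas phase.

At M06-2X/def2-TZVP one finds a barrier of 18.1 kcal/mol for the hydrogen member and of 22.8 kcal/mol for the 3-chlorophenyl member: the two lie 4.7 kcal/mol apart, and the hydrogen member has the lower barrier.

For the hydrogen member the barrier at ωB97M-V/def2-TZVP is 15.9 kcal/mol, for the 3-chlorophenyl member it is 20.0 kcal/mol, a gap of 4.1 kcal/mol with the hydrogen member as the lower.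

The change from M06-2X/def2-TZVP to ωB97M-V/def2-TZVP moves the hydrogen member's barrier by -2.2 kcal/mol and the 3-chlorophenyl member's by -2.8 kcal/mol: the gap (the 3-chlorophenyl member's barrier less the hydrogen member's) goes from +4.7 kcal/mol to +4.1 kcal/mol and so moves by 0.6 kcal/mol.

Taking the counted pairs of the class together, 311 pairs of 235 reactions, a single barrier moves by a median of 2.3 kcal/mol, the gap of a pair by a median of 0.2 kcal/mol, signs left aside; eight of ten gaps stay within 0.4 kcal/mol; counted over the 170 pairs whose gap is called at M06-2X/def2-TZVP: the same order at ωB97M-V/def2-TZVP in 158, the other order in none, too close to call in 12; this pair is one of those counted.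

When a further pair of the class is taken up, the gap at M06-2X/def2-TZVP stands for the gap at ωB97M-V/def2-TZVP, give or take 0.4 kcal/mol in eight cases of ten; the barriers themselves move at least twice as far: 2.3 kcal/mol in the median against 0.2 kcal/mol; none of these numbers says how accurate either level is.

Here the gap moves by 0.6 kcal/mol, which is beyond the allowance of 0.4 kcal/mol; the order of the two holds, with the hydrogen member the lower at M06-2X/def2-TZVP as at ωB97M-V/def2-TZVP.

How often such an estimate holds was counted on some computed cases of the class; for further cases it may hold less often.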